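`[H]/N=C(/N)[C:3](=[CH2:5])[CH2:4][O:8][CH3:2]`

Six atoms make up the ring in which the bonds change at the saddle point: C5, C3, C4, O8, C2 and H2. In the reactant `[H]/N=C(/N)[C:3](=[CH2:5])[CH2:4][O:8][CH3:2]` they lie along one chain. The methylene carbon C5 is doubly bonded to C3, C3 carries the amidine group and the carbon C4, C4 is bonded to the ether oxygen O8, and O8 bears the methyl carbon C2 with its hydrogen H2. The products are `[H]/N=C(/N)[C:3]([CH3:5])=[CH2:4]` and formaldehyde, `[O:8]=[CH2:2]`.

Reading one structure against the other gives the changes. C5-H2 forms. C2-H2 breaks, and C4-O8 breaks as well. C2-O8 rises to a double bond, C4-C3 rises to a double bond, and C3-C5 drops to a single bond. One hydrogen is thus passed from the methyl group to the far end of the allyl unit, and the ether falls apart into an alkene and a carbonyl compound.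

The saddle point and the minima on both sides of it were optimised at B3LYP-D3(BJ)/def2-SVP; every other level enters as a single point on those structures. As to conventions, the level is B3LYP-D3(BJ)/def2-SVP in the gas phase and the energies are given in electronic energy, unless something else is named; a barrier is counted from the minimum at the reactant end of the path.

What remains open is a matter of numbers. How high is the barrier of this hydrogen transfer? By how much does the value differ when the level is exchanged, and in which direction?

The shifts are taken in turn, beginning with the level nearest in name to the geometry's own: going from B3LYP-D3(BJ)/def2-SVP to B3LYP/def2-SVP//B3LYP-D3(BJ)/def2-SVP, in electronic energy in the gas phase, moves the barrier, counted from the minimum at the reactant end of the path, by 0.8 kcal/mol, which counts as about the same. For the next level, going from B3LYP-D3(BJ)/def2-SVP to M06-2X/def2-TZVP//B3LYP-D3(BJ)/def2-SVP, in electronic energy in the gas phase, raises the barrier, counted from the minimum at the reactant end of the path, by 6.6 kcal/mol. For the remaining one, going from B3LYP-D3(BJ)/def2-SVP to ωB97M-V/def2-TZVP//B3LYP-D3(BJ)/def2-SVP, in electronic energy in the gas phase, raises the barrier, counted from the minimum at the reactant end of the path, by 5.4 kcal/mol.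

The reaction energies stand apart from the barriers. At the geometry's own level the computed result is a reaction energy in electronic energy between the minima at the two ends of the path at B3LYP-D3(BJ)/def2-SVP in the gas phase that comes to 5.2 kcal/mol. The single points then yield a reaction energy in electronic energy between the minima at the two ends of the path at B3LYP/def2-SVP//B3LYP-D3(BJ)/def2-SVP in the gas phase that comes to 3.6 kcal/mol. There is also a reaction energy in electronic energy between the minima at the two ends of the path at M06-2X/def2-TZVP//B3LYP-D3(BJ)/def2-SVP in the gas phase that comes to 7.8 kcal/mol. The set closes with a reaction energy in electronic energy between the minima at the two ends of the path at ωB97M-V/def2-TZVP//B3LYP-D3(BJ)/def2-SVP in the gas phase that comes to 5.3 kcal/mol.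

As for the absolute values of the barrier, in the same order of levels, the barrier in electronic energy above the minimum at the reactant end of the path in the gas phase, always with the saddle point and the minima on both sides as optimised at B3LYP-D3(BJ)/def2-SVP, comes to 43.6 kcal/mol at B3LYP-D3(BJ)/def2-SVP, 44.4 kcal/mol at B3LYP/def2-SVP, 50.2 kcal/mol at M06-2X/def2-TZVP and 49.0 kcal/mol at ωB97M-V/def2-TZVP.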